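What does swapping the ethyl group on the alkyne for a trifluoromethyl group do to this ring closure?

Let us go slowly and begin with what the drawings show. The partner is the same in both reactions, `CC(C)/[CH:8]=[S+:9]/[O-:2]`: C8 carries one hydrogen and an isopropyl group, S9 is bonded to C8, and O2 is bonded to S9. The alkyne is `[CH:5]#[C:4]CC` in the ethyl member and `[CH:5]#[C:4]C(F)(F)F` in the trifluoromethyl member. In each of them C5 is the terminal carbon and carries a hydrogen, while C4 carries the group that varies. Two new bonds form, C8-C5 and O2-C4, and a ring of five atoms closes. You can see that the change sits directly on C4, an atom that gains a bond, and right beside C5, which gains the other one.

What might one foresee from that alone? The forecaster reasoned that the carbon and oxygen ends of the partner would be electron-rich. It reasoned that such a partner would react faster with an electron-poor alkyne. The forecaster expected the trifluoromethyl group to pull electron density out of the alkyne and lower its empty orbital. It expected a stronger orbital interaction with the partner at C5. The ethyl group should donate weakly. Bending either alkyne should cost about the same. The forecaster concluded that the trifluoromethyl member would have the clearly lower barrier. The forecaster judged how wide that gap would be as well.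

Unless something else is named, an energy here is an electronic energy at ωB97M-V/def2-TZVP on geometries from B3LYP-D3(BJ)/def2-SVP in the gas phase, and a barrier is counted from the separated molecules. On the direction, the blind forecast that the trifluoromethyl member would have the lower barrier holds: the barrier in electronic energy above the separated molecules at ωB97M-V/def2-TZVP//B3LYP-D3(BJ)/def2-SVP in the gas phase for the ethyl member, 20.4 kcal/mol, is higher than that for the trifluoromethyl member, 19.2 kcal/mol. The blind forecast of 4.0 kcal/mol for the gap by which the trifluoromethyl member would lie below the other, both barriers taken in electronic energy above the separated molecules at ωB97M-V/def2-TZVP//B3LYP-D3(BJ)/def2-SVP in the gas phase, came out 2.8 kcal/mol too large. Set side by side, the barrier in electronic energy above the separated molecules at ωB97M-V/def2-TZVP//B3LYP-D3(BJ)/def2-SVP in the gas phase of the ethyl member lies 1.2 kcal/mol above that of the trifluoromethyl member.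

Now let us look inside each transition state, bond by bond. By bond order is meant the Wiberg bond order in the IAO basis, at B3LYP-D3(BJ)/def2-SVP. The group you changed stands on C4. The next bond to ask about is O2-C4, and then C8-C5 at the neighbouring carbon. Across the pair, the two members are about the same in the mean share of their change in bond order that the two forming bonds have made, the share of its change in bond order that C8-C5 has made and the share of its change in bond order that O2-C4 has made, all at the transition state. On the position along the path, the transition state is early in both members.

How evenly do the two new bonds grow in each member? The synchronicity at the transition state of the trifluoromethyl member, 0.88, is larger than that at the transition state of the ethyl member, 0.76.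

And where does each step end? The reaction energy in electronic energy between the separate, relaxed molecules of the two sides at ωB97M-V/def2-TZVP//B3LYP-D3(BJ)/def2-SVP in the gas phase for the trifluoromethyl member, -57.6 kcal/mol, is lower than that for the ethyl member, -54.7 kcal/mol.

One comparison remains, and you can hold it beside the barriers above for yourself: the barrier in electronic energy above the separated molecules at B3LYP-D3(BJ)/def2-SVP in the gas phase for the trifluoromethyl member, 9.2 kcal/mol, and that for the ethyl member, 10.2 kcal/mol, are about the same.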